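`O=c1o[cH:3][cH:5][cH:1][cH:2]1.FC(F)(F)c1cccc([CH:4]=[CH2:8])c1>>O=C1O[C@@H:3]2[CH:5]=[CH:1][C@H:2]1[C@@H:4](c1cccc(C(F)(F)F)c1)[CH2:8]2`

`O=c1o[cH:3][cH:5][cH:1][cH:2]1.C1CC1[CH:4]=[CH2:8]>>O=C1O[C@@H:3]2[CH:5]=[CH:1][C@H:2]1[C@@H:4](C1CC1)[CH2:8]2`

Read from left to right, both reactions drawn here are of one class: each is a Diels-Alder reaction of a 2-pyrone with an alkene.

One group separates the two drawings: the substituent on C4 of the alkene. In the 3-(trifluoromethyl)phenyl member it is a benzene ring bonded directly to C4, with a trifluoromethyl group meta to that attachment. In the cyclopropyl member it is a three-membered carbon ring, bonded directly through one of its carbons. Everything else is shared. The pyrone is a six-membered ring of five carbons and one oxygen, with a carbonyl carbon bonded to that ring oxygen. Reading round from the ring oxygen, away from the carbonyl, the carbons are C3, C5, C1 and C2, and C2 is bonded to the carbonyl carbon. In each alkene, C4 is double-bonded to C8, a methylene end.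

C2-C4 forms, C3-C8 forms, and nothing breaks. C4-C8 drops to a single bond, C2-C1 drops to a single bond, C5-C3 drops to a single bond, and C1-C5 rises to a double bond. The changed group therefore sits directly on an atom that gains a bond. Each product is a bridged bicyclic lactone with C2 and C3 as bridgeheads, linked through the carbonyl carbon and ring oxygen, through C1 and C5, and through C4 and C8. The substituent stays on C4.

For either member a barrier is the height above the separated molecules; two barriers that lie 1.0 kcal/mol or less apart count as too close to call; the geometries come from the gas phase for both media; electronic energy and the level B3LYP-D3(BJ)/def2-SVP apply to every barrier here.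

In the gas phase the calculation gives 13.2 kcal/mol for the 3-(trifluoromethyl)phenyl member and 16.4 kcal/mol for the cyclopropyl member: the two lie 3.2 kcal/mol apart, and the 3-(trifluoromethyl)phenyl member has the lower barrier.

In a conductor-like polarizable continuum model of acetonitrile, the 3-(trifluoromethyl)phenyl member has a barrier of 13.2 kcal/mol and the cyclopropyl member one of 16.5 kcal/mol, a gap of 3.3 kcal/mol with the 3-(trifluoromethyl)phenyl member as the lower.

Going from the gas phase to the conductor-like model of acetonitrile, the barrier of the 3-(trifluoromethyl)phenyl member moves by 0.0 kcal/mol, that of the cyclopropyl member by +0.1 kcal/mol; the cyclopropyl member's barrier less the 3-(trifluoromethyl)phenyl member's makes a gap of +3.2 kcal/mol before the change and of +3.3 kcal/mol after, a move of 0.1 kcal/mol.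

Taking the counted pairs of the class together, 183 pairs of 132 reactions, the median size of a barrier's move is 0.6 kcal/mol, that of a gap's move 0.6 kcal/mol; 1.2 kcal/mol or less is the move of eight gaps in ten; the order that is called in the gas phase, in 132 pairs, stands in the conductor-like model of acetonitrile in 114, is turned round in none and is too close to call in 18; this pair is one of those counted.

When a further pair of the class is taken up, the gap in the conductor-like model of acetonitrile is estimated as the gap in the gas phase, plus or minus 1.2 kcal/mol in eight cases of ten; the barriers themselves move no further in this class: 0.6 kcal/mol in the median against 0.6 kcal/mol; the 1.2 kcal/mol comes from the spread of the gaps' moves and says nothing of the error of the continuum model.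

Worked on this pair: a move of 0.1 kcal/mol, within the allowance of 1.2 kcal/mol; the pair's order holds: the 3-(trifluoromethyl)phenyl member has the lower barrier in the gas phase and in the conductor-like model of acetonitrile.

How often such an estimate holds was counted on some computed cases of the class; for further cases it may hold less often.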